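A: The forecaster saw the structures, the bonds that change, the level and the medium; it saw no number of the calculation. The step as drawn is `C[CH:3](C)[CH:6]=[C:1]=O>>C[C:3]1(C)[C:1](=O)[CH2:6]1`.

B: Read it for me. What is joined to what?

A: On the left, C3 carries two methyl groups and H3, and C3 is bonded to C6. C6 is double-bonded to C1, and C1 is double-bonded to oxygen. On the right, C3, C6 and C1 form a three-membered ring with the carbonyl at C1, and the former H3 sits on C6.

B: Which bonds change?

A: C3-H3 breaks, C6-H3 forms and C3-C1 forms, while C6-C1 drops to a single bond.

B: What did the forecaster make of this from the drawing alone?

A: The forecaster reasoned that the step would be strongly uphill. It reasoned that a stable, linear cumulene would be traded for a three-membered ring with a trigonal carbonyl carbon inside it. The forecaster concluded that the transition state should be late, with the new C3-C1 bond well on its way and H3 substantially transferred.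

B: And the height of the pass?

A: The forecaster expected a barrier in the range of concerted carbene-like insertion reversals. It judged that a hydrogen migration across a forming ring, coupled to an uphill cyclization, would demand that much.

B: Any distances?

A: The forecaster expected C3-C1 to be compressed to a distance beyond a single bond. It expected C3-H3 to be stretched past a normal carbon-hydrogen bond, with the hydrogen still bridging toward C6.

B: Start with the bond that breaks. What does the calculation have for C3-H3?

A: The path begins with C3-H3 at 1.11 Å at the reactant end of the path and passes through C3-H3 at 1.22 Å at the transition state. The forecast of 1.40 Å for C3-H3 came out 0.18 Å too long.

B: And the new ring bond?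

A: The computed path ends with C3-C1 at 1.48 Å at the product end of the path, and on the way it passes through C3-C1 at 1.54 Å at the transition state. The forecast of 1.80 Å for C3-C1 came out 0.26 Å too long.

B: And the bond that H3 makes on C6?

A: The optimised geometries give C6-H3 at 1.41 Å, then C6-H3 at 1.10 Å at the product end of the path.

B: How high is the pass, then?

A: What follows is electronic energy at ωB97M-V/def2-TZVP on geometries from B3LYP-D3(BJ)/def2-SVP in the gas phase wherever nothing else is named, with each barrier counted from the minimum at the reactant end of the path. The calculation assigns the step a reaction energy of 16.8 kcal/mol in electronic energy between the minima at the two ends of the path at ωB97M-V/def2-TZVP//B3LYP-D3(BJ)/def2-SVP in the gas phase. The climb comes out as a 70.5 kcal/mol barrier in electronic energy above the minimum at the reactant end of the path at ωB97M-V/def2-TZVP//B3LYP-D3(BJ)/def2-SVP in the gas phase. The blind forecast of 62.0 kcal/mol for the barrier in electronic energy above the minimum at the reactant end of the path at ωB97M-V/def2-TZVP//B3LYP-D3(BJ)/def2-SVP in the gas phase came out 8.5 kcal/mol too low.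

B: Now the look of the transition state. How far have the bonds come?

A: Charges are IAO charges and bond orders are Wiberg bond orders in the IAO basis, at B3LYP-D3(BJ)/def2-SVP. The optimised structure carries a C3-H3 bond order of 0.57 at the transition state and a C6-C1 bond order of 1.27. The bond order of C6-H3 at the transition state, 0.34, is smaller than that of C3-C1, 0.84.

B: What of the charge on the hydrogen in transit?

A: The computed values start from H3 with a charge of 0.12 e at the reactant end of the path and reach H3 with a charge of 0.22 e at the transition state.

B: And as shares of the whole change, bond by bond?

A: C3-C1 has covered 89% of the way to its product bond order. C3-H3 has covered 39% of the way to its product bond order, and C6-H3 has covered 36% of the way to its product bond order.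

B: What about the sequence?

A: Along the path C3-C1 changes before C3-H3, and along the path C6-H3 lags behind C3-C1. Along the path the bonds change in one stage.

B: And the overall position of the saddle point?

A: On average the three forming and breaking bonds stand at 55% of their change in bond order at the transition state. The blind forecast that the transition state would be late does not hold: the transition state is central.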